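Student: How far have the two new ring bonds come at the transition state of this step, and how high is the climb to it?

Tutor: Begin with the drawing: `CC[C:7]#[N+:8][S-:2].CN(C)C(=O)[C:5]#[N:3]>>CC[c:7]1[n:8][s:2][c:5](C(=O)N(C)C)[n:3]1`.

The step drawn here, read from left to right, is a 1,3-dipolar cycloaddition of a nitrile sulfide to a cyano group.

Partner A is `CC[C:7]#[N+:8][S-:2]`, which bears S2, C7 and N8, and partner B is `CN(C)C(=O)[C:5]#[N:3]`, which bears N3 and C5. In partner A, C7 carries an ethyl group and a triple bond to N8; N8 has a formal positive charge and S2 a formal negative one. In partner B, C5 has a triple bond to N3 and is joined to the carbonyl carbon of the dimethylamide group. Two bonds form, C7-N3 and S2-C5. The product is a five-membered ring with the ethyl and dimethylamide groups as its substituents.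

That leaves several open questions. How long are the new bonds at the transition state? Which of them has come further? Which partner gives electrons, and what does it cost to bend each partner into shape?

The optimised transition state, with a single imaginary frequency of 344i cm-1, has 2.05 Å for C7-N3 and 2.61 Å for S2-C5 at the transition state. For comparison, the path closes with a C7-N3 distance of 1.38 Å at the product end of the path and an S2-C5 distance of 1.74 Å.

Now for the bonding: the charges are IAO charges and the bond orders are of Wiberg's kind, in the IAO basis, at B3LYP-D3(BJ)/def2-SVP. The new bonds show a C7-N3 bond order of 0.31 at the transition state and an S2-C5 bond order of 0.26, and the two old multiple bonds show a C7-N8 bond order of 2.22 and an N3-C5 bond order of 2.55. On average the two forming bonds stand at 23% of their change in bond order. C7-N3 and S2-C5 are about equally far along at the transition state. The transition state is early, and the path has a single stage.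

Which way does charge flow? Partner A has given up 0.10 e of charge at the transition state, and partner B has taken up 0.10 e of charge at the transition state.

Turning to energies, here the level is PBE0-D3(BJ)/def2-SVP//B3LYP-D3(BJ)/def2-SVP in the gas phase, energies are told in free energy (low modes after Grimme, 1 atm) and a barrier is measured from the complex of the two partners, save where something else is named. How do the frontier orbitals of the two partners pair up? The gap from the HOMO of partner B to the LUMO of partner A at B3LYP-D3(BJ)/def2-SVP, 7.2 eV, is larger than the gap from the HOMO of partner A to the LUMO of partner B at B3LYP-D3(BJ)/def2-SVP, 4.2 eV.

And the cost of bending? The electronic distortion energy of partner A at B3LYP-D3(BJ)/def2-SVP in the gas phase, 16.4 kcal/mol, is larger than that of partner B, 4.3 kcal/mol. The two bent partners then meet with an electronic interaction energy of -21.4 kcal/mol between the two distorted partners at the transition state at B3LYP-D3(BJ)/def2-SVP in the gas phase.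

How high is the climb? The calculation gives a barrier that comes to 10.4 kcal/mol in free energy (low modes after Grimme, 1 atm) above the complex of the two partners at PBE0-D3(BJ)/def2-SVP//B3LYP-D3(BJ)/def2-SVP in the gas phase.

Where does the step end? In the calculation, it ends with a reaction energy that comes to -50.2 kcal/mol in free energy (low modes after Grimme, 1 atm) between the minima at the two ends of the path at PBE0-D3(BJ)/def2-SVP//B3LYP-D3(BJ)/def2-SVP in the gas phase. For steps of this kind the more reliable ωB97M-V/def2-TZVP puts the reaction energy about 4 kcal/mol higher than PBE0-D3(BJ)/def2-SVP does, which would make it about -46 kcal/mol in free energy for this step. For steps of this kind ωB97M-V/def2-TZVP puts the barrier about 3 kcal/mol higher than PBE0-D3(BJ)/def2-SVP does.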